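Bonds to make, bonds to break: which are they, by atom label, in `N#[C:1][CH:5](N)[NH:8][N:6]=O>>[H]/[N:8]=[CH:5]/N.N#[C:1][N:6]=O`? The steps of its class are taken from two public data sets and computed anew: those in which the same pattern of bonds between the same elements forms, breaks and changes in order. You have one bond to make, N6-C1, and two to break, C5-C1 and N8-N6. A fourth bond, C5-N8, stays in place and rises to a double bond.

What is the starting molecule? It is one open chain, `N#[C:1][CH:5](N)[NH:8][N:6]=O`, with no ring as drawn. Take C5 as your centre. This carbon holds a hydrogen, an amino group, the cyano group through C1, and N8. What does C1 carry beyond C5? It carries its triple bond to the cyano nitrogen, and that triple bond stands on both sides of the arrow. N8 holds C5, N6 and one hydrogen. N6 is the nitroso nitrogen, with N8 on one side and a double bond to oxygen on the other; that double bond also stands on both sides of the arrow. The amino group on C5 is absent from your list of changing bonds, and so are the hydrogens on C5 and N8.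

What do the four labelled atoms make at the saddle point? There the reacting atoms form a ring of four atoms, C1, C5, N8 and N6, joined in that order around the ring.

Two molecules come out of the step. In `[H]/[N:8]=[CH:5]/N` the new double bond is C5-N8, with C5 bearing the amino group and its hydrogen, and N8 bearing its hydrogen. In `N#[C:1][N:6]=O` the new bond is N6-C1: the nitroso nitrogen now bears the cyano group.

Gas phase, electronic energies, barriers from the minimum at the reactant end of the path; the geometries come from B3LYP-D3(BJ)/def2-SVP. 49.2 kcal/mol at B3LYP/def2-SVP, 48.5 kcal/mol at B3LYP-D3(BJ)/def2-SVP: this step's barrier moves by -0.7 kcal/mol between the two. In its class, 48 steps computed alike, the same change comes to -0.7 kcal/mol in the median and to between -1.4 kcal/mol and 0.0 kcal/mol in eight of ten: this step lies inside that span. Add the class's median to a barrier at B3LYP/def2-SVP: in eight of ten or more of these steps the sum lay within 0.7 kcal/mol of the barrier at B3LYP-D3(BJ)/def2-SVP; on a next step of the class allow for as much. For this step the sum is 48.5 kcal/mol and the barrier at B3LYP-D3(BJ)/def2-SVP 48.5 kcal/mol: 0.0 kcal/mol apart, within the allowance; with nothing added the two barriers lie 0.7 kcal/mol apart; this step is one of the 48 steps counted.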